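Read the two reactants as drawn. In `N=[CH2:7]`, C7 is the carbon of a carbon-nitrogen double bond and carries H7 as one of its two hydrogens. In `C=[C:1](C)[NH2:4]`, C1 is one end of a carbon-carbon double bond and bears a methyl group and the amino nitrogen N4. The products are `[H]/N=[CH:7]/[C:1](=C)C` and `[NH3:4]`. Between the two sides C1-C7 forms and N4-H7 forms, while C7-H7 breaks and C1-N4 breaks. The reacting atoms C1, C7, H7 and N4 make a ring of four atoms at the transition state.

What would one expect from the drawing alone? The forecaster reasoned that both breaking bonds are strong and that both would have to be weakened with nothing much to pay for it. It reasoned that the amino lone pair could take up H7 and that the double bond at C1 could take up C7. With no metal or catalyst and a four-membered arrangement, the forecaster expected a very high barrier. On geometry, the forecaster thought that nitrogen should accept hydrogen more readily than C7 keeps it, so that H7 would sit somewhat closer to transfer than not. The carbon-carbon contact was expected to be long, and the forecaster concluded that the nitrogen-hydrogen bond would be the more advanced of the two forming bonds.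

The energies are electronic energies at B3LYP-D3/TZVP in the gas phase, each side as the set optimised it, each molecule on its own: the energies and the saddle point come from the RGD1 data set, which assigned the saddle point to this reaction with a trained classifier and reports no path followed from it at a DFT level. Ours are the bond orders (Wiberg, IAO basis) and the IAO charges, at B3LYP-D3(BJ)/def2-SVP on the set's geometries.

The optimised saddle point has 2.22 Å for C1-C7 and 1.07 Å for N4-H7 and 1.94 Å for C7-H7 and 1.52 Å for C1-N4 at the transition state. For the carbon-carbon distance, the forecast of 1.95 Å for C1-C7 was 0.27 Å too short. The forecast of 1.30 Å for N4-H7 was 0.23 Å too long.

How far has each bond come? The bond orders speak to the hydrogen: N4-H7 has made 76% of its change in bond order, and C7-H7 has made 86% of its change in bond order. At the heavy atoms, C1-C7 has made 29% of its change in bond order, and C1-N4 has made 23% of its change in bond order. Setting the two forming bonds side by side: the blind forecast that N4-H7 would be further along than C1-C7 at the transition state holds: N4-H7 is further along than C1-C7 at the transition state. Of the breaking pair, the bond order of C1-N4 at the transition state, 0.88, is larger than that of C7-H7, 0.13. Over the whole ring, on average the four forming and breaking bonds stand at 54% of their change in bond order at the transition state, and the transition state is central.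

How high is the climb? The calculation finds a 75.4 kcal/mol barrier above the separate reactants. As to that height, the blind forecast of 88.0 kcal/mol for the barrier was 12.6 kcal/mol too high. Comparing the two sides gives a reaction energy of -8.8 kcal/mol. For the way back there is a reverse barrier of 84.2 kcal/mol above the separate products.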